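`COc1cccc([S@:4]([CH2:9][CH:1]=[CH2:5])=[O:6])c1>>COc1cccc([S:4][O:6][CH2:5][CH:1]=[CH2:9])c1`

`COC(=O)c1ccc([S@:4]([CH2:9][CH:1]=[CH2:5])=[O:6])cc1>>COC(=O)c1ccc([S:4][O:6][CH2:5][CH:1]=[CH2:9])cc1`

The two reactions drawn here belong to one class: read from left to right, each is a [2,3]-sigmatropic rearrangement of an allylic sulfoxide or selenoxide (the Mislow-Evans type).

The one change between the two structures is the aryl group on S4: a 3-methoxyphenyl ring in the 3-methoxyphenyl member, a 4-(methoxycarbonyl)phenyl ring in the 4-(methoxycarbonyl)phenyl member. Each reactant is an allyl aryl sulfoxide. S4 carries O6, the aryl ring and an allyl chain, in which the methylene C9 is bonded to S4 and to C1, and C1 is bonded to the terminal alkene carbon C5. Bond changes, for both members: C5-O6 forms and C9-S4 breaks in the same step. C1-C9 rises to a double bond, C5-C1 drops to a single bond, and S4-O6 drops to a single bond. At the transition state the reacting atoms S4, O6, C5, C1 and C9 form a ring of five atoms. Now where the varied group sits: the aryl ring is bonded directly to S4, an atom that loses a bond. The substituent on that ring stands away from the reacting atoms: the methoxy group is meta to the ring carbon bonded to S4, the methyl ester group para to it. Neither ring has a bond that changes as drawn. The products are allyl aryl sulfenate esters: S4 is bonded to the aryl ring and to O6, O6 is bonded to C5, and C9 is the terminal methylene of the new alkene.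

The numbers compared are barriers at B3LYP-D3(BJ)/def2-SVP in the gas phase; one set of geometries, from B3LYP-D3(BJ)/def2-SVP, serves both kinds of energy, and the harmonic frequencies come from there too; a barrier means, for both members, the height above the reactant at its lowest located minimum; no lower barrier is named where the two lie within 1.0 kcal/mol; 298.15 K and 1 atm, ideal gas, are the conditions of the free energies. The barriers in electronic energy are 13.1 kcal/mol for the 3-methoxyphenyl member and 10.9 kcal/mol for the 4-(methoxycarbonyl)phenyl member; the 4-(methoxycarbonyl)phenyl member's is the lower by 2.2 kcal/mol. In free energy the calculation gives 13.1 kcal/mol for the 3-methoxyphenyl member and 11.5 kcal/mol for the 4-(methoxycarbonyl)phenyl member; the gap is 1.6 kcal/mol, and the lower barrier is the 4-(methoxycarbonyl)phenyl member's. Going from electronic energy to free energy, the barrier of the 3-methoxyphenyl member moves by 0.0 kcal/mol, that of the 4-(methoxycarbonyl)phenyl member by +0.6 kcal/mol; the gap between the two, counted as the 4-(methoxycarbonyl)phenyl member's barrier less the 3-methoxyphenyl member's, changes from -2.2 kcal/mol to -1.6 kcal/mol, by 0.6 kcal/mol. Over 155 counted pairs, made of 130 reactions of this class, the median size of a barrier's move is 0.3 kcal/mol, that of a gap's move 0.4 kcal/mol; 1.0 kcal/mol or less is the move of eight gaps in ten; where the gap is called in electronic energy, in 99 pairs, the order holds in free energy in 86, turns in none and is too close to call in 13; this pair is one of those counted. If a further pair of this class is in question, the gap in electronic energy stands for the gap in free energy, give or take 1.0 kcal/mol in eight cases of ten; a single barrier moves no further here than a gap: 0.3 kcal/mol in the median against 0.4 kcal/mol; the 1.0 kcal/mol comes from the spread of the gaps' moves and says nothing of the error of the harmonic treatment. Here the gap moves by 0.6 kcal/mol, which is within the allowance of 1.0 kcal/mol; the 4-(methoxycarbonyl)phenyl member has the lower barrier in electronic energy and in free energy alike: the order holds.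

How often such an estimate holds was counted on some computed cases of the class; for further cases it may hold less often.

B3LYP-D3(BJ)/def2-SVP puts the electronic barriers too low: on the same geometries ωB97M-V/def2-TZVP gives 25.2 kcal/mol for the 3-methoxyphenyl member and 23.9 kcal/mol for the 4-(methoxycarbonyl)phenyl member.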